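`C/[N+:6]([CH2-:1])=[CH:4]/C.C[C:8]#[C:2]C(F)(F)F`

Methyl groups sit on N6 and C4 in the reaction as drawn, `C/[N+:6]([CH2-:1])=[CH:4]/C.C[C:8]#[C:2]C(F)(F)F>>C[N:6]1[CH2:1][C:2](C(F)(F)F)=[C:8](C)[C@@H:4]1C`; C4 also bears one hydrogen, C1 is a methylene end, and across the triple bond C8 bears a methyl group and C2 a trifluoromethyl group.

The step drawn here, read from left to right, is a 1,3-dipolar cycloaddition of an azomethine ylide to an alkyne.

Which molecule is which? The azomethine ylide `[CH2-:1]/[N+:6](C)=[CH:4]\C` is a chain of C1, N6 and C4, with a formal negative charge on C1, a formal positive charge on N6 and a double bond between N6 and C4. The alkyne `C[C:8]#[C:2]C(F)(F)F` is a chain of four carbons with three fluorines on one end. The product `C[C:8]1=[C:2](C(F)(F)F)[CH2:1][N:6](C)[C@H:4]1C` is a single neutral molecule, built on a five-membered ring of N6, C1, C2, C8 and C4.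

Which bonds are new? Two bonds form, C4-C8 and C1-C2, and each joins one end of the ylide to one carbon of the alkyne.

What is gone? C4-N6 drops to a single bond, and C8-C2 drops to a double bond. The formal charges on C1 and N6 are gone as well.

What does C4 carry in the product? Its four neighbours are N6, C8, a methyl group and a hydrogen, and it is a stereocentre.

All energies are electronic energies in the gas phase; one set of geometries, optimised at B3LYP-D3(BJ)/def2-SVP, serves both levels; a reaction energy is the difference between the separate, relaxed molecules of the two sides. At B3LYP-D3(BJ)/def2-SVP this step's reaction energy is -87.6 kcal/mol; at B3LYP-D3(BJ)/def2-TZVP it is -79.1 kcal/mol; that is a shift of +8.5 kcal/mol. In this class, with 482 steps counted, the same change of level shifts the reaction energy by +7.2 kcal/mol in the median, by +5.8 kcal/mol to +8.2 kcal/mol in eight of ten; this step is among those counted and lies over that span. On a further step of the class, the class's rule gives its reaction energy at B3LYP-D3(BJ)/def2-TZVP as the one at B3LYP-D3(BJ)/def2-SVP plus 7.2 kcal/mol, give or take 1.4 kcal/mol (how far the span above reaches from its median); the margin tells how well the one level can stand in for the other in this class, not how accurate either is. On this step: -87.6 kcal/mol plus 7.2 kcal/mol gives -80.4 kcal/mol; the value computed at B3LYP-D3(BJ)/def2-TZVP is -79.1 kcal/mol, a gap of 1.3 kcal/mol, inside the margin; since the margin is the span's longer side, a step beyond the end nearer the median can still lie inside it.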